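Let us start with the bonds, on the drawing itself: `Fc1cccc([C@@H:5]2[CH:4]=[CH:7][S:8]2)c1>>Fc1cccc(/[CH:5]=[CH:4]/[CH:7]=[S:8])c1`. S8-C5 is the one bond that has to break, and no pair of atoms that stands apart on the left is joined on the right. Around it, S8-C7 rises to a double bond, C4-C5 rises to a double bond, and C7-C4 drops to a single bond. Now read the left side. C5, C4, C7 and S8 make a ring of four atoms, with S8 joined to both C5 and C7. C5 carries one hydrogen and the aryl ring, whose fluorine stands meta to the point of attachment. On the right the ring is gone, and an open chain runs from that aryl ring through C5, C4 and C7 to a sulfur atom at the end. As drawn, from left to right, this step is a four-electron ring opening of a 2H-thiete.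

We find the saddle point and the minima on both sides at B3LYP-D3(BJ)/def2-SVP in the gas phase, and every other level on our board is a single point on those geometries. How high is the saddle point at the level where we found it? How far does that number differ at the other levels, on the same structures? And what energy lies between the ring and the open chain at each level? Unless something else is named, barriers are counted from the reactant at its lowest located minimum and given in electronic energy, in the gas phase, at B3LYP-D3(BJ)/def2-SVP.

Let us take the differences before the barriers. We begin with B3LYP/6-31G(d), and here the calculation has it that in electronic energy in the gas phase, the change from B3LYP-D3(BJ)/def2-SVP to B3LYP/6-31G(d)//B3LYP-D3(BJ)/def2-SVP lowers the barrier, counted from the reactant at its lowest located minimum, by 1.7 kcal/mol. The two remaining levels share one basis set. We take them one after the other, ωB97X-D/def2-TZVP and then ωB97M-V/def2-TZVP. For the first of the pair, the calculation finds that in electronic energy in the gas phase, the change from B3LYP-D3(BJ)/def2-SVP to ωB97X-D/def2-TZVP//B3LYP-D3(BJ)/def2-SVP raises the barrier, counted from the reactant at its lowest located minimum, by 7.1 kcal/mol. For the second, the computed result is that in electronic energy in the gas phase, the change from B3LYP-D3(BJ)/def2-SVP to ωB97M-V/def2-TZVP//B3LYP-D3(BJ)/def2-SVP raises the barrier, counted from the reactant at its lowest located minimum, by 7.7 kcal/mol.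

Now the barriers themselves, in the same order of levels. The breaking of S8-C5 has to pass, in the calculation, a barrier of 15.1 kcal/mol in electronic energy above the reactant at its lowest located minimum at B3LYP-D3(BJ)/def2-SVP in the gas phase. Next on the board comes a barrier of 13.4 kcal/mol in electronic energy above the reactant at its lowest located minimum at B3LYP/6-31G(d)//B3LYP-D3(BJ)/def2-SVP in the gas phase. Then we write down a barrier of 22.2 kcal/mol in electronic energy above the reactant at its lowest located minimum at ωB97X-D/def2-TZVP//B3LYP-D3(BJ)/def2-SVP in the gas phase. The entry that closes the row is a barrier of 22.8 kcal/mol in electronic energy above the reactant at its lowest located minimum at ωB97M-V/def2-TZVP//B3LYP-D3(BJ)/def2-SVP in the gas phase.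

What of the two ends of the path, the ring `Fc1cccc([C@@H]2C=CS2)c1` and the chain `Fc1cccc(/C=C/C=S)c1`? We keep the same order of levels. The row opens with a reaction energy that comes to -14.3 kcal/mol in electronic energy between the reactant and the product, each at its lowest located minimum at B3LYP-D3(BJ)/def2-SVP in the gas phase. Next on the board comes a reaction energy that comes to -17.1 kcal/mol in electronic energy between the reactant and the product, each at its lowest located minimum at B3LYP/6-31G(d)//B3LYP-D3(BJ)/def2-SVP in the gas phase. Then we write down a reaction energy that comes to -8.1 kcal/mol in electronic energy between the reactant and the product, each at its lowest located minimum at ωB97X-D/def2-TZVP//B3LYP-D3(BJ)/def2-SVP in the gas phase. The entry that closes the row is a reaction energy that comes to -6.6 kcal/mol in electronic energy between the reactant and the product, each at its lowest located minimum at ωB97M-V/def2-TZVP//B3LYP-D3(BJ)/def2-SVP in the gas phase.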